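The first thing the forecaster pictured on seeing these structures was dihydrogen settling over a chain of three nitrogen atoms and adding across its two ends in one concerted act. Let us write both molecules on the board and take our time over them. Partner A is `[H]/[N:6]=[N+:7](\[NH-:8])C(N)N`, which bears N6, N7 and N8, and partner B is `[H][H]`, which bears Ha and Hb. In partner A, N7 stands in the middle of the chain and carries the positive charge. N6 is doubly bonded to N7 and bears one hydrogen, N8 bears one hydrogen and the negative charge, and a carbon with two amino groups is bonded to N7. Two new bonds must form, N8-Ha and N6-Hb, and Ha-Hb breaks. N7-N6 drops to a single bond in the product. At the transition state the reacting atoms form a ring of five atoms.

Now we follow the forecaster's line of thought. The forecaster reasoned that the negatively charged N8 would act as the nucleophile and attack one end of dihydrogen. It took N6 to be electron-poor, probably wrongly, since N6 shares the negative charge with N8 by resonance, and reasoned that N6 would accept the other hydrogen as a hydride-like partner.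

How high should such a climb be? The forecaster judged this an allowed cyclic process with no need for diradical character. It argued that turning a charge-separated dipole into a neutral saturated product should hold the barrier down. It reasoned that breaking the strong bond of dihydrogen would still add to the cost.

And what should the transition state look like? The forecaster mistook N8 for the more basic and more nucleophilic terminus, though resonance makes the two NH ends alike, and so reasoned that its bond to Ha should be well developed at that point. It expected Ha-Hb to be clearly stretched but still unbroken. The forecaster concluded that the transition state would be balanced between reactant and product.

With all of that on the board, we turn to the calculation, and we begin by fixing our terms. Energies are given in electronic energy at ωB97M-V/def2-TZVP//B3LYP-D3(BJ)/def2-SVP in the gas phase, unless something else is named, and a barrier is counted from the complex of the two partners. In the same way, by bond order is meant the Wiberg bond order in the IAO basis, by charge the IAO charge, at B3LYP-D3(BJ)/def2-SVP. The path runs in one stage, and its saddle point carries a single imaginary frequency of 1462i cm-1.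

How high is the climb? The calculation arrives at a barrier in electronic energy above the complex of the two partners at ωB97M-V/def2-TZVP//B3LYP-D3(BJ)/def2-SVP in the gas phase that comes to 28.2 kcal/mol. The blind forecast of 22.0 kcal/mol for the barrier in electronic energy above the complex of the two partners at ωB97M-V/def2-TZVP//B3LYP-D3(BJ)/def2-SVP in the gas phase lies 6.2 kcal/mol under the calculated value. For the step as a whole we write down a reaction energy in electronic energy between the minima at the two ends of the path at ωB97M-V/def2-TZVP//B3LYP-D3(BJ)/def2-SVP in the gas phase that comes to -34.3 kcal/mol.

Now we look at the saddle point itself, and we start with the bond that has to break. We put up Ha-Hb at 0.76 Å at the reactant end of the path, and then Ha-Hb at 1.01 Å at the transition state. The forecast of 1.05 Å for Ha-Hb is 0.04 Å longer than the calculated value and counts as a hit.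

The next distance to ask about belongs to the bond forming at the negatively charged end of the chain. The optimised structure has N8-Ha at 1.43 Å, and the path ends with N8-Ha at 1.03 Å at the product end of the path. For that distance, the blind forecast of 1.30 Å for N8-Ha at the transition state is 0.13 Å shorter than the calculated value.

At the other end of the chain we find N6-Hb at 1.58 Å, and the path ends with N6-Hb at 1.03 Å at the product end of the path.

Bond orders give us a second view of the same structure, and we begin with an Ha-Hb bond order of 0.49 at the transition state. The bond order of N8-Ha at the transition state, 0.45, is larger than that of N6-Hb, 0.39. Inside the nitrogen chain we write down an N7-N8 bond order of 1.27 at the transition state and an N7-N6 bond order of 1.31.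

What moves at the saddle point? Ha-Hb makes up 44% of the stretching of the three forming and breaking bonds in the imaginary mode, N8-Ha makes up 30% of the stretching of the three forming and breaking bonds in the imaginary mode, and N6-Hb makes up 26% of the stretching of the three forming and breaking bonds in the imaginary mode.

How far has each bond come? N8-Ha stands at 48% of its change in bond order at the transition state, N6-Hb stands at 42% of its change in bond order, and Ha-Hb stands at 51% of its change in bond order. At the transition state, Ha-Hb and N8-Ha are about equally far along. On average the three forming and breaking bonds stand at 47% of their change in bond order at the transition state, and the structure has a synchronicity of 0.94 at the transition state. As for the place of this structure along the path, the blind forecast that the transition state would be central holds: the transition state is central.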